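I start with the bonds. In `COC/[C:6]([CH3:1])=[CH:9]/[C:8](C)=[O:7]>>COC[C:6](=[CH2:1])/[CH:9]=[C:8](/C)[OH:7]`, H1-O7 has to form and H1-C1 has to break. As drawn, from left to right, this step is a [1,5] sigmatropic shift of hydrogen from a methyl group, cis to the carbonyl group, to the oxygen of an enone or enal, giving a dienol.

Now I read the drawing atom by atom. C1 is the methyl carbon on C6, and H1 is one of its three hydrogens. C6 also carries the methoxymethyl arm. C6 is double-bonded to C9. C9 is joined by a single bond to C8. C8 carries a methyl group and the carbonyl oxygen O7. So the chain runs C1, C6, C9, C8, O7, and H1 has to travel from one end of it to the other. C1 gives it up. O7 takes it. That settles the bookkeeping of the other bonds. C1-C6 rises to a double bond. C6-C9 drops to a single bond. C9-C8 rises to a double bond. C8-O7 drops to a single bond. No carbon-carbon bond forms or breaks. Only one atom changes partner, and that atom is H1. On the right of the arrow, O7 is a hydroxyl oxygen and C1 is a terminal methylene carbon. The methoxymethyl arm and the methyl group on C8 stay untouched.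

Two things stay open, and the drawings answer neither: the height of the barrier and the place of the transition state. I fix my terms now. Unless something else is named, an energy here is an electronic energy at B3LYP-D3(BJ)/def2-SVP in the gas phase and a barrier is counted from the minimum at the reactant end of the path. Bond orders are Wiberg bond orders in the IAO basis.

Now I follow H1 along the path. I watch its distance to O7 and its distance to C1. 6% of the way along the stretch of the path in which the bonds change, the electronic energy at B3LYP-D3(BJ)/def2-SVP in the gas phase lies 10.2 kcal/mol above the minimum at the reactant end of the path; H1-O7 measures 1.82 Å (bond order 0.05), H1-C1 measures 1.10 Å (0.87).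

H1 has to cross from C1 to O7. How high is the barrier? The calculation gives a 27.1 kcal/mol barrier in electronic energy above the minimum at the reactant end of the path at B3LYP-D3(BJ)/def2-SVP in the gas phase. Beside it the calculation places a 30.0 kcal/mol barrier in electronic energy above the minimum at the reactant end of the path at ωB97M-V/def2-TZVP//B3LYP-D3(BJ)/def2-SVP in the gas phase.

Where does the transition state lie? The transition state comes at 44% of the stretch of the path in which the bonds change. Judged by how far the bond changes have come at the transition state, 54% on average (under 40% early, over 60% late), the transition state is central; the per cent of the stretch says where it lies on the way, which is another measure. Along the path the bonds change in one stage.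

I go on along the path and take H1 again, with O7 and C1 on either side of it. 50% of the way along the stretch of the path in which the bonds change, the electronic energy at B3LYP-D3(BJ)/def2-SVP in the gas phase lies 25.8 kcal/mol above the minimum at the reactant end of the path; H1-O7 measures 1.15 Å (bond order 0.53), H1-C1 measures 1.49 Å (0.31).

From the point at 50% of that stretch the energy has 14.8 kcal/mol yet to fall to the minimum at the product end of the path. The calculation finds a reaction energy of 11.0 kcal/mol in electronic energy between the minima at the two ends of the path at B3LYP-D3(BJ)/def2-SVP in the gas phase.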